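`CC(C)C[C:7]1=[CH:8][C:6](=[O:2])[C:5](=[O:10])[O:1]1`

What sits at the reacting atoms? Read it off the drawing and you find two carbonyl groups side by side at C5 and C6, the ring oxygen O1 bonded to C5, and an isobutyl group on C7, the ring carbon at the other side of O1. Here is the step as drawn: `CC(C)C[C:7]1=[CH:8][C:6](=[O:2])[C:5](=[O:10])[O:1]1>>CC(C)C[C:7]([CH:8]=[C:6]=[O:2])=[O:1].[C-:5]#[O+:10]`. As drawn, from left to right, this step is a loss of carbon monoxide from a furan-2,3-dione to an alpha-oxoketene. On the left you have one molecule, `CC(C)C[C:7]1=[CH:8][C:6](=[O:2])[C:5](=[O:10])[O:1]1`, with a five-membered ring of four carbons and one oxygen. On the right you have two molecules: the open chain `CC(C)C[C:7](=[O:1])[CH:8]=[C:6]=[O:2]` and carbon monoxide, `[C-:5]#[O+:10]`. Which bonds are gone? Two, O1-C5 and C5-C6, and both belong to C5, the atom that leaves with O10. Which bonds are new? None: every pair of atoms bonded on the right is already bonded on the left. What you do find is a change of bond order among the atoms that stay in the chain. O1-C7 rises to a double bond, which makes O1 the ketone oxygen on C7. C8-C7 drops to a single bond. C6-C8 rises to a double bond, and C6 becomes the central carbon of the ketene. And what of C5-O10? It rises to a triple bond, with a formal negative charge on C5 and a formal positive charge on O10.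

In this class one molecule becomes two; both reaction energies are taken between the separate, relaxed molecules of the two sides, the reactant side's energy being taken off the product side's; the geometries, the harmonic frequencies and the energies all come from one level, B3LYP-D3(BJ)/def2-SVP in the gas phase; free energies are for ideal gases at 298.15 K, each species at 1 atm. This step has an electronic reaction energy of 21.5 kcal/mol; in free energy it stands at 5.5 kcal/mol: a correction of -16.0 kcal/mol. One molecule ends as two, so vibration has turned into free motion: the entropy term alone comes to -13.0 kcal/mol; the rest of the correction, -3.0 kcal/mol, is zero-point energy and thermal enthalpy. Taking every class together, over 8,144 computed steps in which one molecule becomes two, none larger than 24 non-hydrogen atoms, the middle one of the corrections is -15.1 kcal/mol; four in five stay between -17.1 kcal/mol and -13.3 kcal/mol; for a similar step of a class not counted here: take 15.1 kcal/mol off its electronic reaction energy; margin 2.0 kcal/mol. That margin comes from the steps counted, most of which lose a small molecule, and does not hold for every class: many steps that split a molecule take off about 18 kcal/mol. Counting this class alone, 350 steps give a median correction of -15.7 kcal/mol, four in five between -16.2 kcal/mol and -14.9 kcal/mol; this step lies inside that range. To estimate the reaction energy in free energy of a further step of this class, take 15.7 kcal/mol off its electronic reaction energy and allow 0.8 kcal/mol, that range's farthest reach from its median; the margins told here describe the correction's spread, not the reaction energy's accuracy. For this step the count of molecules alone leads to 6.4 kcal/mol, the calculation to 5.5 kcal/mol: a gap of 0.9 kcal/mol, inside the count's margin of 2.0 kcal/mol. The class's rule on this step: 21.5 kcal/mol less 15.7 kcal/mol gives 5.8 kcal/mol, 0.3 kcal/mol from the computed 5.5 kcal/mol, inside the class's margin of 0.8 kcal/mol; the nearer estimate is the class's. B3LYP-D3(BJ)/def2-SVP puts this step's electronic reaction energy too high: on the same geometries ωB97M-V/def2-TZVP gives +14.3 kcal/mol.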